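The 2-pyridyl member: `C=[C:3]1[O:2][C:8](=O)[C@:5]1(C)c1ccccn1>>C=[C:3]=[O:2].C[C:5](c1ccccn1)=[C:8]=O`. The dimethoxymethyl member: `C=[C:3]1[O:2][C:8](=O)[C@@:5]1(C)C(OC)OC>>C=[C:3]=[O:2].COC(OC)[C:5](C)=[C:8]=O`. One class holds both reactions shown: taken from left to right as drawn, either one is a [2+2] cycloreversion of a 4-alkylidene beta-lactone to two ketenes.

Both reactions start from the same core, a four-membered ring of C3, O2, C8 and C5. C3 carries a methylene end outside the ring, C8 carries a carbonyl oxygen, and C5 carries a methyl group and one other group. That single molecule is all that stands on the left-hand side of each reaction. The right-hand side of each holds two molecules. One is the same for both members: ketene, with the methylene end and O2 both on C3. The other is a substituted ketene built on C5 and C8. Two ring bonds are gone on the right-hand side, C5-C3 and C8-O2. O2-C3 rises to a double bond, and C5-C8 rises to a double bond. The one group that is changed is the other group on C5: a pyridine ring joined through its carbon next to nitrogen in the 2-pyridyl member, a carbon bearing two methoxy groups in the dimethoxymethyl member. On each side of the reaction, that group sits directly on C5, an atom whose bonds change.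

A difference of 1.0 kcal/mol or less is too close to call; above that, the lower reaction energy is the more negative or less positive one; right-hand side less left-hand side, taken between the separate, relaxed molecules of the two sides: that is either member's reaction energy; the structures of reactants and products were optimised once, at B3LYP-D3(BJ)/def2-SVP, and their harmonic frequencies come from that level too; the four reaction energies are computed at B3LYP-D3(BJ)/def2-SVP for the gas phase; each free energy is that of ideal gases at 1 atm and 298.15 K; where one molecule becomes two, vibration is traded for the free motion of a further molecule, and the entropy so gained puts the reaction energy in free energy below the electronic one. The 2-pyridyl member has a reaction energy of 24.7 kcal/mol in electronic energy, the dimethoxymethyl member one of 31.1 kcal/mol; the 2-pyridyl member's reaction energy is the lower of the two, by 6.4 kcal/mol. In free energy the 2-pyridyl member shows a reaction energy of 7.8 kcal/mol, the dimethoxymethyl member one of 13.3 kcal/mol: the 2-pyridyl member is lower in reaction energy by 5.5 kcal/mol. The dimethoxymethyl member's reaction energy less the 2-pyridyl member's equals the energy of an exchange on paper, in which the dimethoxymethyl member's reaction runs forwards and the 2-pyridyl member's backwards. The step from electronic energy to free energy changes the reaction energy of the 2-pyridyl member by -16.9 kcal/mol and that of the dimethoxymethyl member by -17.8 kcal/mol; the difference reads +6.4 kcal/mol in electronic energy and +5.5 kcal/mol in free energy and so changes by 0.9 kcal/mol. For this class the count runs over 39 pairs, which draw on 40 reactions: this change of the kind of energy shifts a reaction energy by 17.1 kcal/mol and the difference within a pair by 0.3 kcal/mol, median sizes; in eight pairs out of ten the difference changes by at most 0.8 kcal/mol; of 33 pairs with a lower member in electronic energy, that member is still the lower in free energy in 31, the other one in none, and the call is too close in 2; this pair is part of that count. In the case of one more pair from this class, the difference in electronic energy is kept as the estimate in free energy, with 0.8 kcal/mol either way covering eight cases out of ten; in 31 of the 33 ranked pairs the lower member stays the same; single reaction energies are shifted at least twice as much, 17.1 kcal/mol against 0.3 kcal/mol in the median; the counts compare one setting with the other and give no verdict on the harmonic treatment. This pair's own difference changes by 0.9 kcal/mol between the two settings, outside the rule's 0.8 kcal/mol; in electronic energy as in free energy, the lower reaction energy belongs to the 2-pyridyl member.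

How often such an estimate holds was counted on some computed cases of the class; for further cases it may hold less often.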